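Student: In `FC(F)(F)c1cc(N(CC#C)Cc2ccc(cc2)F)c[c:2]c1N(C[CH:5]=[CH2:7])C(OC)=O>>FC(F)(c1cc(c[c:2]2[C@@H:5](CN(C(OC)=O)c12)[CH2:7])N(Cc1ccc(cc1)F)CC#C)F`, what does it take to close the new ring?

Tutor: How close do C2 and C5 have to come at the saddle point, and what does that cost? Begin with the drawing. C2 is the ring carbon that carries the radical in the reactant. Its neighbour in the ring bears a nitrogen, and that nitrogen carries the methoxycarbonyl group and the allyl group. C5 is the inner alkene carbon of the allyl group, and C7 is its terminal methylene. The trifluoromethyl group stands on the ring carbon at the other side of the nitrogen-bearing carbon. One bond forms, C2-C5. C5-C7 turns into a single bond, and in the product the radical sits on C7. What happens here is an attack of an aryl radical on an allyl group that closes a five-membered ring.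

How long are these two bonds at the transition state? The optimised saddle point has C2-C5 of length 2.31 Å at the saddle, and beside it a C5-C7 distance of 1.34 Å in the transition structure. What do the structures on either side show? The reactant has C5-C7 measuring 1.32 Å at the reactant end of the path. The product has C2-C5 measuring 1.52 Å in the path's last minimum and a C5-C7 distance of 1.48 Å at the end of the path.

Now the cost. For the energies, the measure is gas-phase free energy (298 K, 1 atm, Grimme's treatment of low modes), from the reactant-side minimum. The neural network potential OrbMol v2 provided the energies and coordinates. How high is the climb? The computation finds a barrier of 5.1 kcal/mol. And where does the step finish? Ring closure comes with a -30.9 kcal/mol reaction energy, from the first minimum to the last. The path started from a single initial conformer. The potential approximates ωB97M-V in def2-TZVPD.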